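Student: How can I put a number on the barrier of this rearrangement before anything has been worked out for it?

Tutor: Begin with the bonds. The reactant is `C[CH:4](C)[C@H:7](N)[CH2:2][O:1]O` and the product is `C[CH:4](C)[CH2:2][C@H:7](N)[O:1]O`. In the reactant, C7 carries the amino group and is joined to C4, the branching carbon of the isopropyl group, and to C2, the methylene carbon that holds O1 of the hydroperoxy group. In the product C2 stands between C4 and C7, and O1 is attached to C7. Reading one drawing against the other, C4-C2 forms and C7-O1 forms, while C7-C4 breaks and C2-O1 breaks. The isopropyl group and the hydroperoxy group trade places across the C7 and C2 pair, and the reacting atoms form a ring of four atoms at the transition state. Which other reactions change the same bonds?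

What makes these reactions one class: C4-C2 and C7-O1 form, and C7-C4 and C2-O1 break; one reactant molecule; the RGD1 data set, computed anew at B3LYP-D3(BJ)/def2-SVP. Nothing else is shared by rule. The numbers of the class are counted over the 57 reactions of this class from the RGD1 data set that we have computed anew, each with a path of our own that joins its two ends.

Before you lean on such a collection, ask how close it comes to its own members. One convention is needed beforehand: energies are given in electronic energy at ωB97M-V/def2-TZVP//B3LYP-D3(BJ)/def2-SVP in the gas phase, unless something else is named, and a barrier is counted from the minimum at the reactant end of the path. Tested on itself, the card shows a mean absolute error of 4.1 kcal/mol for the card's own estimate of the barrier in electronic energy (the median of the other members), each member left out in turn. Keep that figure beside whatever estimate you draw from the card.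

Now the anchor itself. How high do these four-bond exchanges lie? The collection has a median barrier of the class of 86.7 kcal/mol in electronic energy above the minimum at the reactant end of the path. That is a median, a property of the collection, and it is not this reaction's barrier.

What does the card then say for our molecule? Here the class card's estimate of 86.6 kcal/mol for the barrier in electronic energy above the minimum at the reactant end of the path at ωB97M-V/def2-TZVP//B3LYP-D3(BJ)/def2-SVP in the gas phase, made without this reaction, came out 4.2 kcal/mol too low. The estimate is a reading from neighbours and the calculation of our molecule is a separate thing. For the reaction itself the path search yields a barrier of 90.8 kcal/mol in electronic energy above the minimum at the reactant end of the path at ωB97M-V/def2-TZVP//B3LYP-D3(BJ)/def2-SVP in the gas phase. From one end of the path to the other there is a reaction energy of -4.9 kcal/mol in electronic energy between the minima at the two ends of the path at ωB97M-V/def2-TZVP//B3LYP-D3(BJ)/def2-SVP in the gas phase.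

Student: Can the same card tell me what the saddle point looks like?

Tutor: It can be asked in the same way, bond by bond. For the forming carbon-carbon bond the collection spans a 10th-percentile C4-C2 length of 2.06 Å at the transition states of the class and a 90th-percentile C4-C2 length of 2.33 Å. For the forming carbon-oxygen bond it has a median C7-O1 length of 2.38 Å. Turning to our molecule and the two forming bonds, the class card's estimate of 2.16 Å for C4-C2 at the transition state, made without this reaction, came out 0.07 Å too long, and the class card's estimate of 2.38 Å for C7-O1 at the transition state, made without this reaction, came out 0.01 Å too short. For the two breaking bonds, the class card's estimate of 2.23 Å for C7-C4 at the transition state, made without this reaction, came out 0.10 Å too short, and the class card's estimate of 2.18 Å for C2-O1 at the transition state, made without this reaction, came out 0.15 Å too long. The optimised saddle point itself has C4-C2 at 2.09 Å and C7-O1 at 2.39 Å and C7-C4 at 2.33 Å and C2-O1 at 2.03 Å at the transition state.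

How far has each bond come at that point? A word on the yardstick: bond orders are Wiberg bond orders in the IAO basis, at B3LYP-D3(BJ)/def2-SVP. Of the two forming bonds, C4-C2 is further along than C7-O1 at the transition state. Setting the breaking carbon-oxygen bond against the forming carbon-carbon bond, C2-O1 is further along than C4-C2 at the transition state. And where along the path does the saddle point stand? By the calculation, the transition state is central.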